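Which bonds change in the step `[CH2:7]=[CH:6][CH:1]=[O:5].C1C[CH:2]=[CH:9]1>>C1C[C@@H:2]2[O:5][CH:1]=[CH:6][CH2:7][C@H:9]12`, and how high is its barrier? As drawn, from left to right, this step is a hetero-Diels-Alder reaction of a heterodiene with an alkene. Two bonds have to be made, C7-C9 and O5-C2, and no bond has to be broken outright. C7-C6, C1-O5 and C9-C2 each drop to a single bond, and C6-C1 rises to a double bond. The heterodiene is propenal, a chain of four heavy atoms in the sequence C7, C6, C1, O5, with double bonds between C7 and C6 and between C1 and O5, and a single bond between C6 and C1. C7 is a terminal methylene carbon with two hydrogens, and C6 bears one hydrogen. C1 is the aldehyde carbon with its one hydrogen, and O5 is the carbonyl oxygen, which bears nothing else. The alkene is cyclobutene, a ring of four carbons in which C2 and C9 are the doubly bonded pair. Each of these two bears one hydrogen and one ring methylene group, and the two methylene groups are bonded to each other. The ends of the heterodiene are the atoms that bond to the alkene: C7 to C9 and O5 to C2. At the saddle point the reacting atoms form a ring of six atoms, and the transition state is exo. The product holds one new six-membered ring, running O5, C1, C6, C7, C9, C2, fused along C9-C2 to the four-membered ring of cyclobutene. O5 is now an ether oxygen between C1 and C2, C7 is a ring methylene group between C6 and C9, and C2 and C9 are stereocentres that each keep one hydrogen. Both barriers are electronic energies in the gas phase, counted from the separated molecules, on geometries from B3LYP-D3(BJ)/def2-SVP. From M06-2X/def2-TZVP to ωB97M-V/def2-TZVP this step's barrier goes from 21.0 kcal/mol to 21.4 kcal/mol: by +0.4 kcal/mol. The 153 steps of its class computed alike show +0.4 kcal/mol in the median for that change, eight of ten between 0.0 kcal/mol and +0.8 kcal/mol: this step lies inside that span. The class's median move, +0.4 kcal/mol, is small: what counts on a next step of this class computed alike is the allowance: the barrier at M06-2X/def2-TZVP with the median added came within 0.4 kcal/mol of the barrier at ωB97M-V/def2-TZVP in eight of ten or more of these steps. For this step too the sum came within the allowance: 21.4 kcal/mol, 0.0 kcal/mol from its barrier at ωB97M-V/def2-TZVP; without the median added the miss is 0.4 kcal/mol; this step is itself among the 153 steps counted.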